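Let us put the reactant on the board, `C[C:7](=O)[O:2][C:6](C)=[C:8](C)C`, and read off what sits where. C7 is a carbonyl carbon: it carries a methyl group, a doubly bonded oxygen, and the single bond to O2. O2 is the bridge from the acetyl group to C6. C6 carries one methyl group and is doubly bonded to C8, and C8 carries two methyl groups. Beside it we draw the product, `C[C:7](=O)[C:8](C)(C)[C:6](C)=[O:2]`. There C8 is a quaternary carbon holding its two methyl groups, the acetyl carbon C7 and C6, while C6 is now a carbonyl carbon with O2 as its oxygen.

What has to happen, then, is a shift of the acetyl group from oxygen to carbon. C7-C8 forms. C7-O2 breaks. C6-O2 rises to a double bond, and C6-C8 drops to a single bond. The four reacting atoms, C7, O2, C6 and C8, close a ring of four atoms at the transition state.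

We write our questions at the side of the board. How high is the climb? Where along the path does the transition state lie? How long are C7-C8 and C7-O2 at the points we visit, and what are their bond orders there? Does the path pass through any resting place on the way?

Two conventions go up before we start walking. For the energies, unless something else is named, an energy here is an electronic energy at B3LYP-D3(BJ)/def2-SVP in the gas phase, and a barrier is counted from the minimum at the reactant end of the path. For the bonds, the bond orders are of Wiberg's kind, in the IAO basis.

We set out from the reactant end and stop to look at the distance between C7 and C8 across the ring, and at the ester bond from C7 to O2. The calculation gives us this stop: 25% into the stretch of the path in which the bonds change, the electronic energy at B3LYP-D3(BJ)/def2-SVP in the gas phase stands at 24.6 kcal/mol above the minimum at the reactant end of the path; C7-C8 is 2.50 Å long (bond order 0.05), C7-O2 is 1.42 Å long (0.91).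

Next we want the top of the profile. In the calculation, the transition state comes at 58% of the stretch of the path in which the bonds change. We keep our eyes on the same two contacts of C7, one to carbon and one to oxygen, and the calculation shows that 58% into the stretch of the path in which the bonds change, the electronic energy at B3LYP-D3(BJ)/def2-SVP in the gas phase stands at 43.8 kcal/mol above the minimum at the reactant end of the path; C7-C8 is 2.09 Å long (bond order 0.38), C7-O2 is 1.73 Å long (0.51).

How does that place rank on the scale of bond change? The calculation says that judged by how far the bond changes have come, the transition state is central. As for a resting place, the path has a single stage.

That leaves the height of the climb. Along this path the calculation gives a barrier of 43.8 kcal/mol in electronic energy above the minimum at the reactant end of the path at B3LYP-D3(BJ)/def2-SVP in the gas phase. On the same geometries the second method gives a barrier of 45.6 kcal/mol in electronic energy above the minimum at the reactant end of the path at ωB97M-V/def2-TZVP//B3LYP-D3(BJ)/def2-SVP in the gas phase.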